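Question: for `C/[N:9]=[C:6](\N)[CH:7]1O[CH2:8]1>>C[N:9]1[C:6](N)=[CH:7]O[CH2:8]1`, which bonds change, how far has each come at the saddle point, and how high is the barrier in either direction?

The reacting atoms form a ring of four: C6, C7, C8 and N9. In the reactant `C/[N:9]=[C:6](\N)[CH:7]1[CH2:8]O1`, C7 and C8 are the two carbons of a three-membered ring whose third member is oxygen. C7 also carries C6, the carbon that holds an amino group and is drawn with a double bond to N9. N9 carries a methyl group. In the product `C[N:9]1[CH2:8]O[CH:7]=[C:6]1N`, a five-membered ring holds N9, C6, C7, the oxygen and C8. Setting the two drawings side by side gives the list of changes. C8-N9 forms. C7-C8 breaks. C7-C6 rises to a double bond, and C6-N9 drops to a single bond. The oxygen is bonded to both C7 and C8 on either side, so the small ring opens at its carbon-carbon bond and the two carbon-oxygen bonds stay.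

How do the forming and the breaking bond stand at the saddle point? The calculation gives lengths of 2.48 Å for C8-N9 and 1.98 Å for C7-C8 at the transition state. To turn distances into shares of change a definition is needed: the bond orders are of Wiberg's kind, in the IAO basis and the charges are IAO charges, at B3LYP-D3(BJ)/def2-SVP on the data set's geometries. On the breaking bond, C7-C8 has made 47% of its change in bond order at the transition state. On the forming bond, C8-N9 has made 19% of its change in bond order. Comparing the two shares, at the transition state, C8-N9 is less advanced than C7-C8. What of the two bonds that exchange their double-bond character? The calculation gives a C7-C6 bond order of 1.16 at the transition state and a C6-N9 bond order of 1.59. Which side does this picture look like? Here on average the two forming and breaking bonds stand at 33% of their change in bond order, and the saddle point is early.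

Does charge sit on the atoms that separate and join? The calculation puts -0.02 e on C8 at the transition state, -0.11 e on C7 and -0.37 e on N9.

Now the energies, with the convention stated once: energies are given in electronic energy at B3LYP-D3/TZVP in the gas phase, unless something else is named, and a barrier is counted from the reactant as the data set optimised it on its own. Bond orders and charges are ours, at B3LYP-D3(BJ)/def2-SVP on the geometries of the RGD1 data set; the energies are that set's own, at B3LYP-D3/TZVP; the set assigned the saddle point to this reaction with a trained classifier, and it reports no path followed from it at a DFT level. How high is the climb? The calculation gives a barrier of 57.2 kcal/mol in electronic energy at B3LYP-D3/TZVP in the gas phase (above the reactant as the data set optimised it on its own). How do the two sides compare? The calculation gives a reaction energy of 2.4 kcal/mol in electronic energy at B3LYP-D3/TZVP in the gas phase (between the molecules of the two sides, each as the data set optimised it on its own). For the way back, from the five-membered ring to the three-membered one, it gives a 54.7 kcal/mol reverse barrier in electronic energy at B3LYP-D3/TZVP in the gas phase (above the product as the data set optimised it on its own).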